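In `[O:4]=[CH2:8].C[C:5](C)([NH2:6])[CH3:2]>>[OH:4][CH2:8][CH3:2].C[C:5](C)=[NH:6]`, the bonds C8-C2 and O4-H6 have to be made and the bonds C2-C5 and N6-H6 broken: how high is the barrier of this step, and what margin goes with that figure on a further step of its class?

A class here gathers steps in which the same bonds change; in this step a carbon-carbon bond forms, a hydrogen-oxygen bond forms, a carbon-carbon bond breaks, a hydrogen-nitrogen bond breaks, a carbon-nitrogen single bond becomes a double bond and a carbon-oxygen double bond becomes a single bond; its fellow members are steps that start from two molecules, from a public data set, recomputed here. In the steps of one class the same bonds change and the same ones share an atom; the members have at most 10 non-hydrogen atoms.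

One molecule is formaldehyde, `[O:4]=[CH2:8]`: O4 is doubly bonded to C8, and C8 carries two hydrogens. The other is tert-butylamine, `C[C:5](C)([NH2:6])[CH3:2]`: the quaternary carbon C5 bears three methyl groups, one of them the methyl carbon C2, and the amino nitrogen N6, which carries H6 and one further hydrogen. Neither molecule has a formal charge as drawn. C2-C5 breaks and C8-C2 forms, so the methyl group of C2 ends on C8. N6-H6 breaks and O4-H6 forms, so H6 ends on O4. In the same step C5-N6 rises to a double bond and C8-O4 drops to a single bond. At the saddle point the six reacting atoms O4, C8, C2, C5, N6 and H6 form a ring. The products are ethanol, `[OH:4][CH2:8][CH3:2]`, in which C8 now bears C2 and O4 bears the former H6, and the imine of acetone, `C[C:5](C)=[NH:6]`, in which C5 bears two methyl groups and a double bond to N6, and N6 bears one hydrogen.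

The two barriers told here count from the separated molecules; in this class two molecules meet at the saddle point; all at B3LYP-D3(BJ)/def2-SVP, geometries and harmonic frequencies too, as ideal gases at 298.15 K and 1 atm each. A Gibbs free energy of activation adds to the electronic barrier the changes in zero-point energy, thermal enthalpy and, times minus the temperature, entropy. This step's barrier is 53.0 kcal/mol in electronic energy and 63.3 kcal/mol in free energy: a correction of +10.3 kcal/mol. Two molecules become one unit at the saddle point, so free motion turns into vibration: the entropy term alone comes to +10.8 kcal/mol. 92 steps counted for the class: a median correction of +11.3 kcal/mol, four in five between +9.6 kcal/mol and +12.6 kcal/mol; this step's correction lies inside that range. With 11.3 kcal/mol added, the electronic barrier met the barrier in free energy within 1.7 kcal/mol in at least four of five counted steps; the same serves for a further step of the class. Checked on this step itself: 64.3 kcal/mol from the rule, 63.3 kcal/mol from the calculation, a distance of 1.0 kcal/mol, inside the margin.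

How often such an estimate holds was counted on some computed cases of the class; for further cases it may hold less often.

B3LYP-D3(BJ)/def2-SVP puts this step's electronic barrier too low: on the same geometries ωB97M-V/def2-TZVP gives 62.8 kcal/mol.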